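How does the open-chain diazo ester in my notes turn into a triazole, and what happens to its bonds on the way?

Let us begin at the reactant end of the path and read the step as drawn: `COC(=O)[C:8](/[CH:9]=[N:5]/c1ccccc1)=[N+:2]=[N-:7]>>COC(=O)[c:8]1[cH:9][n:5](-c2ccccc2)[n:7][n:2]1`. The step drawn here, read from left to right, is a ring closure of an alpha-diazoimine to a 1,2,3-triazole.

Take the left side slowly, atom by atom. C8 carries the methyl ester group and is bonded to C9 on one side and to N2 on the other. N2 and N7 make up the diazo group, drawn with a positive charge on N2 and a negative charge on N7, and N7 is its terminal atom. C9 carries one hydrogen and is joined by a double bond to N5, and N5 bears the phenyl ring. So the chain runs N7, N2, C8, C9, N5, and its two ends are N7 and N5.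

The right side is a five-membered ring of three nitrogens and two carbons, with the ester group on one carbon and the phenyl ring on a nitrogen.

Set the two sides next to each other and one new bond stands out: N5-N7 forms and closes the ring. No bond of the chain breaks. By bond order is meant the Wiberg bond order in the IAO basis. C9-C8, N5-C9 and N2-N7 are the other bonds that change in order, and each of them remains a bond from one end of the path to the other.

Now to the path itself. What follows is electronic energy at B3LYP-D3(BJ)/def2-SVP in the gas phase wherever nothing else is named, with each barrier counted from the minimum at the reactant end of the path.

Where does the transition state lie? The transition state lies at 34% of the stretch of the path in which the bonds change. In how many stages do the bonds change? Along the path the bonds change in one stage. How far have those changes come at the transition state? Judged by how far the bond changes have come, the transition state is early.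

The atoms to watch are N5 and N7, the two ends of the chain. 34% into the stretch of the path in which the bonds change, the electronic energy at B3LYP-D3(BJ)/def2-SVP in the gas phase stands at 7.1 kcal/mol above the minimum at the reactant end of the path; N5-N7 is 2.26 Å long (bond order 0.31).

How high is the barrier? This step has a 7.1 kcal/mol barrier in electronic energy above the minimum at the reactant end of the path at B3LYP-D3(BJ)/def2-SVP in the gas phase. Right beside it stands a 9.7 kcal/mol barrier in electronic energy above the minimum at the reactant end of the path at ωB97M-V/def2-TZVP//B3LYP-D3(BJ)/def2-SVP in the gas phase.

Where along the stretch does N5-N7 reach the midpoint of its change? N5-N7 reaches half of its change at 65% of the stretch of the path in which the bonds change.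

Look once more at N5 and N7. 97% into the stretch of the path in which the bonds change, the electronic energy at B3LYP-D3(BJ)/def2-SVP in the gas phase stands at 7.7 kcal/mol below the minimum at the reactant end of the path; N5-N7 is 1.46 Å long (bond order 1.10). At 97% of that stretch the path is not yet at its end: the energy there lies 6.4 kcal/mol above the minimum at the product end of the path. For the whole step the calculation gives a -14.1 kcal/mol reaction energy in electronic energy between the minima at the two ends of the path at B3LYP-D3(BJ)/def2-SVP in the gas phase.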